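Look at what is drawn before you ask for any number. Here is the methoxy member as a reaction: `CO/[CH:4]=[CH:3]/[CH:1]=[CH2:2].CO/[CH:9]=[CH:7]/C=O>>CO[C@@H:4]1[CH:3]=[CH:1][CH2:2][C@H:9](OC)[C@H:7]1C=O`. The dienophile `CO/[CH:9]=[CH:7]/C=O` stays the same in all four members: C7 carries a formyl group and C9 carries a methoxy group. On the diene side, C2 is a bare methylene end and C4 carries the group that varies. Which bonds form? C2-C9 and C4-C7 form, and the reacting atoms close a ring of six atoms. C1-C3 rises to a double bond, while C2-C1, C3-C4 and C9-C7 each drop to a single bond. So the varied group stands directly on a carbon that takes a new bond, and the partner of that carbon bears the formyl group.

Now compare the four dienes. `[CH2:2]=[CH:1]/[CH:3]=[CH:4]/OC` and `[CH2:2]=[CH:1]/[CH:3]=[CH:4]/SC` hold the group to C4 through an oxygen or a sulfur atom, and that atom carries a methyl group. `C=C/C=C/[N+](=O)[O-]` holds it through a nitrogen with a formal positive charge, and `C=C/C=C/C(F)(F)F` through a carbon with three fluorines. That gives you one pair alike in build, the methoxy and methylthio members, and two further members, each of its own kind.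

Could you rank the barriers from these drawings alone? The forecaster reasoned that a donor on C4 would raise the diene's highest occupied orbital and would gather its coefficient on C2, ready to bond to an electron-poor C9. That pairing should lower the barrier. The forecaster mistook methylthio for the stronger donor of the two, though methoxy is the stronger π donor, and judged that the softness of sulfur would suit the transition state better than oxygen. An acceptor on C4 should lower the diene's occupied orbital and weaken the normal-demand interaction. The forecaster thought that nitro would still polarize the diene strongly and that trifluoromethyl would withdraw only inductively. It expected the barriers to rise from methylthio through methoxy and nitro to trifluoromethyl.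

Now to the calculation. Let us fix the terms: here the level is ωB97M-V/def2-TZVP//B3LYP-D3(BJ)/def2-SVP in the gas phase, energies are told in electronic energy and a barrier is measured from the separated molecules, save where something else is named. Each member's transition state is the exo one; the endo paths are not compared here. How high are the four barriers? The blind forecast that the barriers would rise in the order the methylthio member, the methoxy member, the nitro member and the trifluoromethyl member holds as far as the calculation tells them apart: in rising order of the barrier in electronic energy above the separated molecules at ωB97M-V/def2-TZVP//B3LYP-D3(BJ)/def2-SVP in the gas phase: the methylthio member, 22.2 kcal/mol, and the methoxy member, 22.6 kcal/mol, about the same; the nitro member, 24.1 kcal/mol, and the trifluoromethyl member, 24.8 kcal/mol, about the same. Across the series you have a range of 2.6 kcal/mol between the lowest and the highest value of the barrier in electronic energy above the separated molecules at ωB97M-V/def2-TZVP//B3LYP-D3(BJ)/def2-SVP in the gas phase in the series.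

Which other quantity moves along with that? Try the reaction energy. In rising order of the reaction energy in electronic energy between the separate, relaxed molecules of the two sides at ωB97M-V/def2-TZVP//B3LYP-D3(BJ)/def2-SVP in the gas phase: the trifluoromethyl member, -39.0 kcal/mol, and the nitro member, -38.2 kcal/mol, about the same; the methylthio member, -36.7 kcal/mol; the methoxy member, -32.8 kcal/mol. Does the reaction energy go along with the barrier here?

Among the four members, in every pair that differs in both, the lower barrier in electronic energy above the separated molecules at ωB97M-V/def2-TZVP//B3LYP-D3(BJ)/def2-SVP in the gas phase goes with the higher reaction energy between the separate, relaxed molecules of the two sides.

Next come the charges, and with them a convention: by bond order is meant the Wiberg bond order in the IAO basis, by charge the IAO charge, at B3LYP-D3(BJ)/def2-SVP. Start at C7, which takes the new bond from C4 and carries the formyl group. In rising order of the charge on C7 at the transition state: the methoxy member, -0.30 e, and the methylthio member, -0.28 e, about the same; the trifluoromethyl member, -0.24 e, and the nitro member, -0.23 e, about the same. Does the charge on C7 go along with the barrier?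

Among the four members, in every pair that differs in both, the lower barrier in electronic energy above the separated molecules at ωB97M-V/def2-TZVP//B3LYP-D3(BJ)/def2-SVP in the gas phase goes with the more negative charge on C7 at the transition state.

Now take C4, the carbon that bears the varied group. In rising order of the charge on C4 at the transition state: the methylthio member, -0.22 e; the trifluoromethyl member, -0.17 e; the nitro member, -0.08 e; the methoxy member, 0.11 e. And does the charge on C4 go along with the barrier?

Among the four members, in two of the four pairs that differ in both, the lower barrier in electronic energy above the separated molecules at ωB97M-V/def2-TZVP//B3LYP-D3(BJ)/def2-SVP in the gas phase goes with the more negative charge on C4 at the transition state, in the other two with the more positive: the two do not go one way together.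

Now ask how evenly the two new bonds form. In rising order of the synchronicity at the transition state: the methoxy member, 0.44, and the methylthio member, 0.47, about the same; the nitro member, 0.82, and the trifluoromethyl member, 0.84, about the same. C2-C9 is further along than C4-C7 at the transition state of the methoxy member, and at the transition state of the methylthio member, C2-C9 is further along than C4-C7.

How far along the path does the saddle point stand? Take the methoxy member: the two forming bonds have made 35% of their change in bond order on average at the transition state of the methoxy member, and the transition state of the methoxy member is early. Then compare the trifluoromethyl member: the two forming bonds have made 41% of their change in bond order on average at the transition state of the trifluoromethyl member, and the transition state of the trifluoromethyl member is central.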